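What has to be known before anyone quotes an energy for this step? Begin with the drawing: `CS[C:1](=[S:7])[O:9][c:4]1ccc(-c2cccc(F)c2)cc1>>CS[C:1]([S:7][c:4]1ccc(-c2cccc(F)c2)cc1)=[O:9]`. On the left, C1 carries a methylthio group, a double bond to S7 and a single bond to O9. O9 links C1 to C4, a carbon of a benzene ring. Opposite C4 on that ring stands a second ring, and this one bears a fluorine. On the right, C4 is bound to S7, and O9 sits on C1 as a carbonyl oxygen. C4-S7 forms and C4-O9 breaks. O9-C1 rises to a double bond and C1-S7 drops to a single bond.

As drawn, from left to right, this step is a 1,3 shift of an aryl group from oxygen to sulfur in O-aryl thiono compounds.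

Two questions stay open. How high is the saddle point between these two structures? And if one saddle point can be quoted as several numbers, which number does "the barrier" mean? The terms need fixing: here the level is ωB97M-V/def2-TZVP//B3LYP-D3(BJ)/def2-SVP in the gas phase, energies are told in electronic energy and a barrier is measured from the reactant at its lowest located minimum, save where something else is named. The calculation gives the step a 41.5 kcal/mol barrier at ωB97M-V/def2-TZVP//B3LYP-D3(BJ)/def2-SVP in the gas phase, in electronic energy, above the reactant at its lowest located minimum.

What becomes of that figure once the nuclei are allowed to vibrate? Zero-point energy is the vibrational energy that a molecule retains even at absolute zero. With that term included, the step shows a 39.8 kcal/mol barrier at ωB97M-V/def2-TZVP//B3LYP-D3(BJ)/def2-SVP in the gas phase, in electronic energy with zero-point energy, above the reactant at its lowest located minimum. What does the sceptic find on moving to enthalpy? The answer is a 39.8 kcal/mol barrier at ωB97M-V/def2-TZVP//B3LYP-D3(BJ)/def2-SVP in the gas phase, in enthalpy, above the reactant at its lowest located minimum.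

Free energy is the next kind to test, and the harmonic treatment yields a 41.0 kcal/mol barrier at ωB97M-V/def2-TZVP//B3LYP-D3(BJ)/def2-SVP in the gas phase, in free energy (harmonic, 1 atm), above the reactant at its lowest located minimum. A check on that move: the barrier, counted from the reactant at its lowest located minimum, moves by 0.5 kcal/mol when free energy (harmonic, 1 atm) takes the place of electronic energy at B3LYP-D3(BJ)/def2-SVP in the gas phase: the two values count as about the same. Do the low modes need separate handling? Treating them after Grimme brings a 40.3 kcal/mol barrier at ωB97M-V/def2-TZVP//B3LYP-D3(BJ)/def2-SVP in the gas phase, in free energy (low modes after Grimme, 1 atm), above the reactant at its lowest located minimum. A second check follows: the barrier, counted from the reactant at its lowest located minimum, falls by 1.2 kcal/mol when free energy (low modes after Grimme, 1 atm) takes the place of electronic energy at B3LYP-D3(BJ)/def2-SVP in the gas phase.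

One choice remains to examine, the standard state. The harmonic treatment then gives a 41.0 kcal/mol barrier at ωB97M-V/def2-TZVP//B3LYP-D3(BJ)/def2-SVP in the gas phase, in free energy (harmonic, 1 M), above the reactant at its lowest located minimum. The Grimme treatment gives a 40.3 kcal/mol barrier at ωB97M-V/def2-TZVP//B3LYP-D3(BJ)/def2-SVP in the gas phase, in free energy (low modes after Grimme, 1 M), above the reactant at its lowest located minimum.

Where does the step lead? The path has a -13.4 kcal/mol reaction energy at B3LYP-D3(BJ)/def2-SVP in the gas phase, in electronic energy, between the minima at the two ends of the path. It also has a -14.8 kcal/mol reaction energy at ωB97M-V/def2-TZVP//B3LYP-D3(BJ)/def2-SVP in the gas phase, in electronic energy, between the minima at the two ends of the path.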